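`C[C:2](C[O:9][C:7](=O)O)=[O:6]`

Which bonds between C2, O6, C7 and O9 have to be made and broken in this step? Read them off the drawing: `C[C:2](C[O:9][C:7](=O)O)=[O:6]>>C[C@@:2]1([O:6][C:7](=O)O)C[O:9]1`. The steps classed with this one are steps that start from one molecule, taken from two public data sets and computed anew; they share one pattern of bonds with it: two carbon-oxygen bonds form, a carbon-oxygen bond breaks and a carbon-oxygen double bond becomes a single bond. Membership goes by the changing bonds and by which of them share an atom, not by what else the molecule bears; the largest member has 10 non-hydrogen atoms.

Now you can put labels on that pattern. C2-O9 forms and C7-O6 forms, C7-O9 breaks, and C2-O6 drops to a single bond. What does the reactant look like around these atoms? It is one open chain. C2 is a ketone carbon: it bears a methyl group, its carbonyl oxygen O6 and a methylene group. That methylene group is joined to O9, and O9 links the chain to C7. C7 is the carbon of a carbonate group, and besides O9 it bears a doubly bonded oxygen and a hydroxyl group. Where do the four reacting atoms stand at the saddle point? C2, O6, C7 and O9 form a ring of four atoms there. And what is new in the product? You now find a three-membered epoxide ring made of C2, the methylene carbon and O9. C2 is a stereocentre as drawn, bearing the methyl group and O6 on top of its two ring bonds, and O6 now links C2 to C7.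

The two barriers are taken from the minimum at the reactant end of the path; one level serves throughout, B3LYP-D3(BJ)/def2-SVP in the gas phase, for geometries and harmonic frequencies too; in this class one molecule passes through the saddle point. At absolute zero the vibrations still hold energy, the zero-point energy; its change up to the saddle point corrects the electronic barrier. The electronic barrier of this step, 67.8 kcal/mol, becomes 66.0 kcal/mol with zero-point energy: the correction amounts to -1.8 kcal/mol. 65 of this class's steps give a median correction of -1.8 kcal/mol; their middle four fifths span -3.2 kcal/mol to -1.1 kcal/mol; the step told here lies inside that range. With only the electronic barrier of a further step in hand: take off 1.8 kcal/mol, keep 1.4 kcal/mol as margin; at least four of five counted steps lay inside. Here: 66.0 kcal/mol with the median correction, 66.0 kcal/mol by the calculation: 0.0 kcal/mol apart, inside the margin.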